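The dimethoxymethyl member is drawn as `COC(OC)[C@H:6]1[O:8][C:5](=O)[C:9]1(C)C>>COC(OC)[CH:6]=[C:9](C)C.O=[C:5]=[O:8]`, and the 3-furyl member as `C[C:9]1(C)[C:5](=O)[O:8][C@@H:6]1c1ccoc1>>C[C:9](C)=[CH:6]c1ccoc1.O=[C:5]=[O:8]`. One class holds both reactions shown: taken from left to right as drawn, either one is a loss of carbon dioxide from a beta-lactone ([2+2] cycloreversion to an alkene).

The two structures differ in a single group, the one on C6: a dimethoxymethyl group in the dimethoxymethyl member, a 3-furyl group in the 3-furyl member. On the left-hand side of each reaction stands one beta-lactone, a four-membered ring of C5, O8, C6 and C9, in which C5 also carries a carbonyl oxygen and C9 carries two methyl groups. On the right-hand side stand two molecules: carbon dioxide, made up of C5, O8 and the carbonyl oxygen, and an alkene built on C6 and C9. The drawing shows the same bond changes for both reactions. The bonds C9-C5 and C6-O8 are gone, and with them the four-membered ring. C9-C6 rises to a double bond, and O8-C5 rises to a double bond. The changed group is bonded directly to C6, an atom whose bonds change: on the left-hand side C6 is a ring carbon, on the right-hand side an alkene carbon. The dimethoxymethyl group is attached through its central carbon, which holds the two methoxy groups, and the 3-furyl group through a carbon of the furan ring.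

Neither the level nor the medium changes: each number is a reaction energy at B3LYP-D3(BJ)/def2-SVP in the gas phase; reaction energies are ranked with their signs, the more negative being the lower, and not ranked at 1.0 kcal/mol or less apart; the structures of reactants and products were optimised once, at B3LYP-D3(BJ)/def2-SVP, and their harmonic frequencies come from that level too; right-hand side less left-hand side, taken between the separate, relaxed molecules of the two sides: that is either member's reaction energy; the conditions behind a free energy are an ideal gas at 1 atm for each molecule, and 298.15 K; both reactions split one molecule into two; the entropy gained with the new free motion enters only the free energy, with a minus sign. The dimethoxymethyl member has a reaction energy of -7.5 kcal/mol in electronic energy, the 3-furyl member one of -11.6 kcal/mol; the difference comes to 4.1 kcal/mol, and the lower value belongs to the 3-furyl member. In free energy the reaction energy of the dimethoxymethyl member is -22.3 kcal/mol and that of the 3-furyl member -25.7 kcal/mol; the difference comes to 3.4 kcal/mol, and the lower value belongs to the 3-furyl member. The difference, the 3-furyl member's reaction energy less the dimethoxymethyl member's, is itself a reaction energy: that of a formal exchange, the 3-furyl member's reaction run forwards and the dimethoxymethyl member's run backwards. On going from electronic energy to free energy the reaction energy of the dimethoxymethyl member shifts by -14.8 kcal/mol, the one of the 3-furyl member by -14.1 kcal/mol; the difference was -4.1 kcal/mol and becomes -3.4 kcal/mol: a change of 0.7 kcal/mol. The count for this class covers 196 pairs built from 106 reactions: the median sizes are 13.7 kcal/mol for the shift of a reaction energy and 0.4 kcal/mol for the change of a difference; in eight pairs out of ten the change stays at 0.7 kcal/mol or less; a lower member is named in electronic energy in 140 pairs; in free energy that member stays lower in 133, gives way in none, and the call is too close in 7; this pair is one of the pairs counted for the class. If a further pair from the class is to be judged, estimate the difference in free energy by the one in electronic energy; eight times out of ten the two lie within 0.7 kcal/mol; in 133 of the 140 ranked pairs the lower member stays the same; single reaction energies are shifted at least twice as much, 13.7 kcal/mol against 0.4 kcal/mol in the median; the counts compare one setting with the other and give no verdict on the harmonic treatment. The rule, applied to this pair, misses by 0.7 kcal/mol, within the 0.7 kcal/mol allowed; and the 3-furyl member keeps the lower reaction energy from electronic energy to free energy.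

How often such an estimate holds was counted on some computed cases of the class; for further cases it may hold less often.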